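`C[C:8]1=[CH:7][C:4](=O)[C@H:2]1c1cccnc1`

Which bonds have to be made and broken among C2, C4, C7 and C8 in `C[C:8]1=[CH:7][C:4](=O)[C@H:2]1c1cccnc1>>C/[C:8]([CH:7]=[C:4]=O)=[CH:2]\c1cccnc1`?

The step drawn here, read from left to right, is an electrocyclic ring opening of a cyclobutenone to a vinylketene.

C4-C2 breaks. No pair of atoms on the right is bonded that was unbonded on the left. C4-C7 rises to a double bond, C8-C2 rises to a double bond, and C7-C8 drops to a single bond.

What is the molecule on the left? It is a four-membered carbocycle, a ketone with one carbon-carbon double bond in the ring. C4 is the carbonyl carbon and is bonded to C7, which bears one hydrogen. C7 is doubly bonded to C8, which bears the methyl group. C2 closes the ring between C8 and C4, and it carries one hydrogen and a pyridine ring. As drawn, C2 is a stereocentre.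

What is the molecule on the right? It is an open chain running from C4 through C7 and C8 to C2. C4 is the ketene carbon at the end of this chain, doubly bonded to oxygen and to C7.

What sits on the alkene at the other end? C8 bears the methyl group and C2 bears the pyridine ring, and the two groups are drawn cis across the C8-C2 double bond.

The geometries come from B3LYP-D3(BJ)/def2-SVP and stay the same at both levels; electronic energies in the gas phase are used throughout; a reaction energy is the difference between the minima at the two ends of the path.

This step's reaction energy reads -1.8 kcal/mol at B3LYP-D3(BJ)/def2-SVP and 1.0 kcal/mol at ωB97M-V/def2-TZVP: a shift of +2.8 kcal/mol; so the reaction energy changes sign with the level.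

Among the 127 steps counted for this class, shifts run from +1.9 kcal/mol to +5.0 kcal/mol in eight cases of ten, with a median of +3.3 kcal/mol; this step, one of those counted, lies inside that span.

For a further step of this class, the reaction energy at ωB97M-V/def2-TZVP is estimated as the one at B3LYP-D3(BJ)/def2-SVP plus 3.3 kcal/mol, allowing 1.7 kcal/mol (how far the span above reaches from its median); that margin is on the change of level alone.

Worked on this step, -1.8 kcal/mol plus 3.3 kcal/mol makes 1.5 kcal/mol, where ωB97M-V/def2-TZVP gives 1.0 kcal/mol; the difference, 0.5 kcal/mol, is inside the margin.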